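`c1ccc([C:6]#[N+:9][S-:5])cc1.FC(F)(F)C[C:7]#[CH:8]>>FC(F)(F)C[c:7]1[c:6](-c2ccccc2)[n:9][s:5][cH:8]1`

`c1ccc([C:6]#[N+:9][S-:5])cc1.CCOC(=O)C[C:7]#[CH:8]>>CCOC(=O)C[c:7]1[c:6](-c2ccccc2)[n:9][s:5][cH:8]1`

The two reactions drawn here belong to one class: read from left to right, each is a 1,3-dipolar cycloaddition of a nitrile sulfide to an alkyne.

The nitrile sulfide is the same in the trifluoromethyl member and the ethoxycarbonyl member: a chain of C6, N9 and S5, with a phenyl ring on C6, a triple bond C6-N9, a formal positive charge on N9 and a formal negative charge on S5. The reacting part of the alkyne is also the same: a terminal triple bond C7-C8, with hydrogen on C8 and a methylene carbon on C7. In both reactions two new bonds form: C6-C7 joins the nitrile carbon to the inner alkyne carbon, and S5-C8 joins the sulfur to the terminal alkyne carbon. As drawn, no bond breaks. C6-N9 and C7-C8, triple bonds in the reactants, remain as bonds of the new ring, and the bond between N9 and S5 stays in place. The one group that is changed stands on the methylene carbon: a trifluoromethyl group in the trifluoromethyl member, and in the ethoxycarbonyl member an ester group, whose carbonyl carbon carries an ethoxy group. The methylene carbon lies between this group and C7, so the group sits neither on a reacting atom nor next to one. Each product is an isothiazole, a five-membered ring of S5, N9, C6, C7 and C8, with the phenyl ring on C6, hydrogen on C8 and the substituted methylene carbon on C7.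

The energies at both levels rest on the geometries optimised at B3LYP-D3(BJ)/def2-SVP; at 1.0 kcal/mol or less a gap counts as too close to call; for either member a barrier is the height above the separated molecules; the numbers compared are electronic energies in the gas phase. For the trifluoromethyl member the barrier at B3LYP-D3(BJ)/def2-SVP is 7.5 kcal/mol, for the ethoxycarbonyl member it is 6.0 kcal/mol; between the two lies a gap of 1.5 kcal/mol, the ethoxycarbonyl member being the lower. At ωB97M-V/def2-TZVP one finds a barrier of 11.0 kcal/mol for the trifluoromethyl member and of 10.1 kcal/mol for the ethoxycarbonyl member; at 0.9 kcal/mol apart the two are too close to call. From B3LYP-D3(BJ)/def2-SVP to ωB97M-V/def2-TZVP the trifluoromethyl member's barrier moves by +3.5 kcal/mol and the ethoxycarbonyl member's by +4.1 kcal/mol; with its sign, as the ethoxycarbonyl member's barrier less the trifluoromethyl member's, the gap reads -1.5 kcal/mol and then -0.9 kcal/mol: a move of 0.6 kcal/mol. With 383 pairs of 291 reactions of this class counted, by size, the median move is 3.8 kcal/mol for a barrier and 0.3 kcal/mol for a gap, and eight gaps of ten move by 0.7 kcal/mol or less; where the gap is called at B3LYP-D3(BJ)/def2-SVP, in 134 pairs, the order holds at ωB97M-V/def2-TZVP in 111, turns in none and is too close to call in 23; this pair is among those counted. When a further pair of the class is taken up, the gap at ωB97M-V/def2-TZVP is usually found within 0.7 kcal/mol of the gap at B3LYP-D3(BJ)/def2-SVP; a single barrier is another matter: its median move, 3.8 kcal/mol, is at least twice the gap's, 0.3 kcal/mol; what is counted is what the change of level does to a pair's gap, not the error of either level. Worked on this pair: a move of 0.6 kcal/mol, within the allowance of 0.7 kcal/mol; the order of the two is called at B3LYP-D3(BJ)/def2-SVP and too close to call at ωB97M-V/def2-TZVP.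

How often such an estimate holds was counted on some computed cases of the class; for further cases it may hold less often.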